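`C=CC[N+:8](=[CH2:4])[O-:7].Cl[C:9]#[CH:1]`

Begin with the ring of five reacting atoms at the saddle point, C4, N8, O7, C9 and C1, and with the reaction that brings them into it: `C=CC[N+:8](=[CH2:4])[O-:7].Cl[C:9]#[CH:1]>>C=CC[N:8]1[CH2:4][CH:1]=[C:9](Cl)[O:7]1`. The step drawn here, read from left to right, is a 1,3-dipolar cycloaddition of a nitrone to an alkyne.

Take the left side of the arrow. Which molecule do you meet there? It is the nitrone `C=CC[N+:8](=[CH2:4])[O-:7]`. Its nitrogen, N8, carries a formal positive charge and has three neighbours: the methylene carbon C4 by a double bond, the oxygen O7 by a single bond, and the allyl group by a single bond. O7 carries a formal negative charge and has N8 as its one neighbour. What sits at these atoms beyond the ring? C4 bears two hydrogens, and N8 bears the allyl group, whose carbon-carbon double bond lies beyond that group's methylene carbon and stands unchanged on both sides of the arrow.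

Now the partner, the alkyne `[CH:1]#[C:9]Cl`. It has two carbons joined by a triple bond. C9 bears the chlorine, and C1 bears a hydrogen.

Which atoms meet? You can read that from the labels. C4-C1 forms, which joins the methylene carbon of the nitrone to the hydrogen-bearing carbon of the alkyne. O7-C9 forms, which joins the oxygen of the nitrone to the chlorine-bearing carbon. That makes two new bonds, and no bond breaks as drawn. What else changes in the drawing? C4-N8 drops to a single bond, and C1-C9 drops to a double bond.

What stands on the right of the arrow? It is `C=CC[N:8]1[CH2:4][CH:1]=[C:9](Cl)[O:7]1`, a single molecule with a ring of five atoms. Walk round it: N8 is bonded to C4, C4 to C1, C1 to C9, C9 to O7, and O7 to N8. N8 still bears the allyl group, and neither N8 nor O7 carries a formal charge any more. C4 is now a ring methylene carbon. C1 keeps its hydrogen, and C9 keeps its chlorine, with O7 as a neighbour on the same carbon.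

Energies are electronic, at B3LYP-D3(BJ)/def2-SVP in the gas phase, counted from the complex of the two partners; how far a bond has come means the share made of its change in Wiberg bond order between the path's two ends. 11.1 kcal/mol is the barrier, -52.1 kcal/mol the reaction energy. At the saddle point C4-C1 measures 2.27 Å (bond order 0.30) and O7-C9 measures 2.16 Å (bond order 0.27). At the saddle point the two forming bonds have come 28% of their way on the mean; its class, 223 steps computed alike, has a median of 31%, with eight of ten from 28% to 33%: this step lies at the lower edge of that span, within a point of its end. These steps split at their median reaction energy, -43.3 kcal/mol: the more downhill half has its saddle points at a median of 29%, the other half at 32%: in this class the bonds have come less far at the saddle points of the more downhill steps; this step is of the more downhill half. Three classes computed alike, in the order of their median reaction energies, each with that median and with the median of how far the bonds have come at its saddle points: this step's class, 223 steps: -43.3 kcal/mol, 31%; a 1,3-dipolar cycloaddition of a sulfine (a thiocarbonyl oxide) to an alkene, 299 steps: -30.6 kcal/mol, 37%; a loss of dihydrogen from a cyclohexa-1,4-diene to an arene, 45 steps: -3.4 kcal/mol, 47%. Within 3 points of the median of this step's class: there lie eight of ten or more of its steps, and so much a next step of the class has to allow for; less far the more downhill that next step is. At the more reliable ωB97M-V/def2-TZVP the median reaction energy for the 1,3-dipolar cycloaddition of a sulfine to an alkene would be about -27 kcal/mol in place of -30.6 kcal/mol.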